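The bonds to be broken and made are marked by their atom labels in the drawn reaction, `C[C@@H:4]1[C:5](=O)[CH2:6][CH2:9]1>>C[CH:4]=[C:5]=O.[CH2:6]=[CH2:9]`. Two carbon-carbon bonds break and two carbon-carbon single bonds become double bonds: this step and the other members of its class, steps that start from one molecule, taken from two public data sets and computed anew, share this pattern of bonds. Of a structure only the changing bonds, and which of them have an atom in common, decide on membership; 10 non-hydrogen atoms is the largest member's size.

The starting molecule is a cyclobutanone: a four-membered carbon ring holding one ketone. C5 is the carbonyl carbon and bears the oxygen. C6 is bonded to C5 and C9, and both of the methylene carbons, C6 and C9, bear two hydrogens. C4 is bonded to C9 and C5, and it bears a methyl group and one hydrogen. It is the one stereocentre of the drawing.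

The two bonds that break are C4-C9 and C6-C5, and these two share no atom. C4-C5 rises to a double bond, and C9-C6 rises to a double bond. At the saddle point, the reacting atoms C4, C5, C6 and C9 form a ring of four atoms.

One molecule gives two. The first product is methylketene, in which C5 is doubly bonded to both C4 and the oxygen, while C4 bears the methyl group and its hydrogen and is no longer a stereocentre. The second product is ethene, built from the two methylene carbons.

Both barriers count from the minimum at the reactant end of the path, at B3LYP-D3(BJ)/def2-SVP in the gas phase, with geometries and harmonic frequencies of that level; in this class one molecule passes through the saddle point. No vibration is ever at rest; what all of them keep at absolute zero is the zero-point energy, and its change enters the barrier. This step's barrier is 51.0 kcal/mol in electronic energy and 48.4 kcal/mol with zero-point energy: a correction of -2.6 kcal/mol. -3.1 kcal/mol is the median correction over 63 of the class's steps, and -4.4 kcal/mol to -2.0 kcal/mol holds four in five of them; the step told here lies inside that range. With only the electronic barrier of a further step in hand: take off 3.1 kcal/mol, keep 1.3 kcal/mol as margin; at least four of five counted steps lay inside. Checked on this step itself: 47.9 kcal/mol from the rule, 48.4 kcal/mol from the calculation, a distance of 0.5 kcal/mol, inside the margin.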